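`CC(=O)[c:7]1nc[cH:5][n:8][n:1]1.CC(=O)OCC[C:2]#[CH:9]`

Two bonds have to be made, C7-C9 and C5-C2, and two have to be broken, C7-N1 and N8-C5, in `CC(=O)[c:7]1nc[cH:5][n:8][n:1]1.CC(=O)OCC[C:2]#[CH:9]>>CC(=O)OCC[c:2]1[cH:5]cn[c:7](C(C)=O)[cH:9]1.[N:8]#[N:1]`. On the left stands a six-membered ring with three nitrogens, next to an alkyne with a two-carbon chain that ends in an acetate ester. The ring's acetyl group sits on C7. C7 and C5 stand opposite each other in the ring, and N1 and N8 are the bonded pair of nitrogens between them on one side. The carbons C9 and C2 are the two ends of the triple bond, and the ester chain sits on C2. On the right stands a new six-membered ring with one nitrogen, beside a molecule of dinitrogen. In that new ring C7 and C5 are linked through C9 and C2, and N1 and N8 have left as dinitrogen.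

As drawn, from left to right, this step is a Diels-Alder reaction of a triazine or pyridazine with an alkyne in which dinitrogen leaves in the same kinetic step. From the saddle point the path followed at this level leads down to the aromatic ring and dinitrogen and passes the bicyclic adduct's geometry without stopping at a minimum.

For anyone planning this step, the open matters are the height of the barrier, the place of the transition state and the order of the bond changes. Unless the sentence names something else, read every energy as electronic energy at B3LYP-D3(BJ)/def2-SVP in the gas phase and every barrier as measured from the complex of the two partners. The bond orders are of Wiberg's kind, in the IAO basis and the charges are IAO charges.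

Take C7 and C5, the ring carbons that carry all four changing bonds. The point at 1% of the stretch of the path in which the bonds change has an electronic energy at B3LYP-D3(BJ)/def2-SVP in the gas phase of 20.5 kcal/mol above the complex of the two partners, with 2.40 Å for C7-C9 (bond order 0.11), 2.54 Å for C5-C2 (0.09), 1.35 Å for C7-N1 (1.36), 1.34 Å for N8-C5 (1.43).

How high is the barrier? The calculation gives a 28.1 kcal/mol barrier at B3LYP-D3(BJ)/def2-SVP in the gas phase, in electronic energy, above the complex of the two partners. Beside it stands a 29.4 kcal/mol barrier at ωB97M-V/def2-TZVP//B3LYP-D3(BJ)/def2-SVP in the gas phase, in electronic energy, above the complex of the two partners.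

Where along the stretch does the transition state lie? The transition state is reached at 17% of the stretch of the path in which the bonds change.

How far have the bond changes come at that point? Judged by how far the bond changes have come at the transition state, 20% on average (under 40% early, over 60% late), the transition state is early; the per cent of the stretch says where it lies on the way, which is another measure.

Do the two new bonds and the two breaking bonds change together, or one after the other? Along the path C7-C9 changes before C7-N1, and along the path C7-C9 changes before N8-C5. Along the path C7-N1 lags behind C5-C2, and along the path N8-C5 lags behind C5-C2. The path runs in two stages through a single transition state, with no minimum between them.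

Now look at C7-N1 and N8-C5, the two bonds that hold N1 and N8 in the ring. The point at 99% of the stretch of the path in which the bonds change has an electronic energy at B3LYP-D3(BJ)/def2-SVP in the gas phase of 62.9 kcal/mol below the complex of the two partners, with 1.42 Å for C7-C9 (bond order 1.32), 1.41 Å for C5-C2 (1.34), 2.33 Å for C7-N1 (0.08), 2.28 Å for N8-C5 (0.10).

At 99% of that stretch the path is not yet at its end: the energy there lies 36.0 kcal/mol above the minimum at the product end of the path. The whole step has a reaction energy of -98.9 kcal/mol at B3LYP-D3(BJ)/def2-SVP in the gas phase, in electronic energy, between the minima at the two ends of the path.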